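`O=[C:6]=[CH:2]Cl.CC(C)[CH:1]=[O:8]`

Start with the aldehyde carbon, C1. In isobutyraldehyde, `CC(C)[CH:1]=[O:8]`, this carbon carries one hydrogen and an isopropyl group, and the branching carbon of that group, with its two methyl groups, stands directly next to C1. The other atom of the carbonyl group is O8, which carries nothing but its double bond to C1. The partner is chloroketene, `O=[C:6]=[CH:2]Cl`. Its end carbon, C2, bears one chlorine and one hydrogen and is double-bonded to C6. C6 is the middle carbon of the ketene unit: it holds only C2 and its own oxygen, with a double bond to each. Four atoms do the reacting, C1 and O8 from the aldehyde, C2 and C6 from the ketene.

In this one step, C2-C1 forms as a new carbon-carbon bond and C6-O8 forms as a new carbon-oxygen bond. C2-C6 drops to a single bond, and C1-O8 drops to a single bond. Nothing leaves: every atom of the two molecules is found again in the product, `CC(C)[C@@H:1]1[C@@H:2](Cl)[C:6](=O)[O:8]1`. Its ring has four members, three carbons and one oxygen. Going round it, C1 is joined to C2, C2 to C6, C6 to O8, and O8 back to C1. The isopropyl group ends up on C1, beside the former aldehyde hydrogen. The chlorine ends up on C2, beside the former ketene hydrogen, so these two groups stand on neighbouring ring carbons. C6 keeps its own oxygen as a carbonyl group outside the ring, and with O8 on the same carbon the ring is a cyclic ester. C1 and C2 each carry four different groups, and the product is drawn with one definite arrangement at each.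

As drawn, this reaction is a [2+2] cycloaddition of a ketene with a carbonyl compound to a beta-lactone; a card of that class is counted over 30 such reactions that we have computed ourselves, each with a path that joins its two ends; all of them pair a monosubstituted ketene with an aliphatic aldehyde, come from parent structures in which the group on the ketene's end carbon and the group on the aldehyde's carbonyl carbon are varied, and have 7 to 9 non-hydrogen atoms in all. The level is ωB97M-V/def2-TZVP//B3LYP-D3(BJ)/def2-SVP in the gas phase, the energies are electronic, and a barrier counts from the separated molecules. The card's median barrier is 18.2 kcal/mol, and eight of ten of its barriers lie between 11.7 kcal/mol and 23.1 kcal/mol. The card's test on itself: each member is left out in turn and given the median of the others; the mean absolute error is 3.0 kcal/mol, and 50% of the estimates lie within two kcal/mol. The card's estimate for this reaction, made without it, comes to 18.3 kcal/mol. The barrier from the calculation itself is 16.4 kcal/mol. Among the card's barriers this one lies inside the span that holds eight of ten. At 1.9 kcal/mol too high, the estimate's miss is smaller than the card's mean error of 3.0 kcal/mol. At the saddle point, for C2-C1 the card's middle eight tenths run from 2.32 Å to 2.46 Å, the card's estimate is 2.39 Å, the calculated length 2.43 Å; for C6-O8 the card's middle eight tenths run from 1.59 Å to 1.80 Å, the card's estimate is 1.75 Å, the calculated length 1.71 Å. As judged by how far its bonds have changed, the saddle point is early.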